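`C=CC[N+:9](=[CH2:4])[O-:5].CS[C:8]#[C:6]C`

The ring of atoms in which the bonds change is C4, N9, O5, C6 and C8, five atoms at the saddle point of `C=CC[N+:9](=[CH2:4])[O-:5].CS[C:8]#[C:6]C>>C=CC[N:9]1[CH2:4][C:8](SC)=[C:6](C)[O:5]1`. As drawn, from left to right, this step is a 1,3-dipolar cycloaddition of a nitrone to an alkyne.

Take the two partners in turn. The nitrone, `C=CC[N+:9](=[CH2:4])[O-:5]`, brings three of those atoms in a row: C4, N9 and O5. C4 is a methylene end, carrying two hydrogens, and it is double-bonded to N9. N9 carries the formal positive charge. O5 is bonded to N9 alone and carries the formal negative charge. The third group on N9 is an allyl group, joined through its methylene carbon. The double bond of that allyl group appears unchanged in the product as drawn.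

The alkyne, `C[C:6]#[C:8]SC`, brings the other two atoms, C8 and C6, joined by the triple bond. Each of them carries one group. C8 bears a methylthio group, bonded through its sulfur, and C6 bears a methyl group. One alkyne carbon of the reacting pair thus has a sulfur next to it, and the other has a carbon.

The product is `C=CC[N:9]1[CH2:4][C:8](SC)=[C:6](C)[O:5]1`. Two bonds form. C4-C8 is a new bond from the methylene end of the nitrone to the sulfur-bearing alkyne carbon. O5-C6 is a new bond from the nitrone oxygen to the methyl-bearing alkyne carbon. Walking round the new ring, one meets N9, C4, C8, C6 and O5, and O5 is bonded back to N9. C4-N9 drops to a single bond, and C8-C6 drops to a double bond. N9-O5 is drawn as a single bond on both sides of the arrow.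

In the product, N9 still carries the allyl group and C4 is a ring methylene. C8 keeps the methylthio group and C6 keeps the methyl group, now with O5 on it as well. The product is drawn with the formal charges gone. These are the changes that the path carries from one end to the other, through the saddle point.

Energies are electronic, at B3LYP-D3(BJ)/def2-SVP in the gas phase, counted from the complex of the two partners; how far a bond has come means the share made of its change in Wiberg bond order between the path's two ends. 13.3 kcal/mol is the barrier, -44.4 kcal/mol the reaction energy. The saddle point has C4-C8 at 2.23 Å (bond order 0.32) and O5-C6 at 2.12 Å (bond order 0.30). There the two forming bonds have come 30% of their way on the mean; in its class, 223 steps computed alike, the median is 31% and eight of ten lie between 28% and 33%: this step lies inside that span. Cut in two at their median reaction energy, -43.3 kcal/mol, these steps part so: the more downhill half has its saddle points at a median of 29%, the other half at 32%: in this class the bonds have come less far at the saddle points of the more downhill steps; this step is of the more downhill half. Beside two other classes computed alike, from the most downhill on, each with its median reaction energy and the median of how far the bonds have come at its saddle points: this step's class, 223 steps: -43.3 kcal/mol, 31%; a cycloreversion of a primary ozonide to a carbonyl oxide and a carbonyl compound, 32 steps: -10.1 kcal/mol, 54%; an ester pyrolysis (syn elimination of an acid from a carboxylic or carbonic ester), 54 steps: +9.6 kcal/mol, 53%. Eight of ten or more of the steps of this step's class keep within 3 points of its median; allow for as much on a next step of the class; less far the more downhill that next step is.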